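`CO[c:5]1o[cH:2][cH:4][cH:9]1.C1CC1[CH:3]=[O:1]`

Two bonds have to form: C5-C3 and C2-O1. The aldehyde carbon C3 joins furan carbon C5, and the aldehyde oxygen O1 joins furan carbon C2. C3-O1 drops to a single bond. C5-C9 and C4-C2 drop to single bonds, and C9-C4 rises to a double bond. The ring oxygen of the furan stays bonded to C5 and C2. At the transition state the reacting atoms form a ring of six atoms, exo in both reactions.

Now the one change. I have the same aldehyde, `[O:1]=[CH:3]C1CC1`, in both reactions. One furan is `CO[c:5]1[cH:9][cH:4][cH:2]o1`, the methoxy member. The other is `Br[c:5]1[cH:9][cH:4][cH:2]o1`, the bromo member. The varied group stands on C5. That atom gains a bond, C5-C3, so the change sits directly on a reacting atom.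

Two questions open up. How high is the barrier with each group? And does the group on C5 alter the transition state, at C5-C3, at C2-O1, or at both?

I fix the energy convention now: barriers are counted from the separated molecules; unless something else is named they are given in electronic energy, in the gas phase, at ωB97M-V/def2-TZVP//B3LYP-D3(BJ)/def2-SVP. In the calculation, from the methoxy member to the bromo member the barrier in electronic energy above the separated molecules at ωB97M-V/def2-TZVP//B3LYP-D3(BJ)/def2-SVP in the gas phase goes down by 2.6 kcal/mol, from 30.6 kcal/mol to 28.0 kcal/mol.

Now the transition states. I look at C5-C3, the bond on the carbon that carries the group. How long is it in each member, and how much of its change in bond order has it made? Then C2-O1, on the other side of the ring oxygen, with the same two questions. The bond orders are of Wiberg's kind, in the IAO basis, at B3LYP-D3(BJ)/def2-SVP. Side by side in the optimised structures, the two members are about the same in the C5-C3 distance, the C2-O1 distance, the share of its change in bond order that C5-C3 has made and the share of its change in bond order that C2-O1 has made, all at the transition state.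

Where does each saddle point sit on the path? Here the calculation finds that the transition state is central in both members.

Where does the step end? I follow both members to their products, `CO[C@]12C=C[C@H](O[C@H]1C1CC1)O2` and `Br[C@]12C=C[C@H](O[C@H]1C1CC1)O2`. For these two ends, the reaction energy in electronic energy between the separate, relaxed molecules of the two sides at ωB97M-V/def2-TZVP//B3LYP-D3(BJ)/def2-SVP in the gas phase for the methoxy member, 1.5 kcal/mol, and that for the bromo member, 1.9 kcal/mol, are about the same.

One check remains. I go back to the two barriers at the geometry stage. Computed there, the barrier in electronic energy above the separated molecules at B3LYP-D3(BJ)/def2-SVP in the gas phase for the bromo member, 27.1 kcal/mol, is lower than that for the methoxy member, 29.0 kcal/mol.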